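Notes on two tetrazoles, starting with what the drawings show. `C[c:5]1[n:6][n:9][n:1](-c2cccc(-c3ccc(Cl)cc3)c2)[n:8]1` and `C[c:5]1[n:6][n:9][n:1](-c2cccc(OC(F)(F)F)c2)[n:8]1` share the five-membered ring, with a methyl group on C5 and an aryl ring on N1, and C5 and N1 are both reacting atoms. The step itself: `C[c:5]1[n:6][n:9][n:1](-c2cccc(-c3ccc(Cl)cc3)c2)[n:8]1>>C[C:5]#[N+:8][N-:1]c1cccc(-c2ccc(Cl)cc2)c1.[N:6]#[N:9]`. C5-N6 and N1-N9 break, N6 and N9 leave as dinitrogen, and C5, N8 and N1 remain as the chain of `CC#[N+][N-]c1cccc(-c2ccc(Cl)cc2)c1`. The trifluoromethoxy member carries the same labels on the same atoms.

The one change sits out on the aryl ring. The position meta to the carbon attached to N1 carries a 4-chlorophenyl group in one member and a trifluoromethoxy group in the other. Neither group stands on a reacting atom or next to one.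

From these structures the forecaster reasoned that N1 would take on partly anionic character as it parted from N9. It thought a withdrawing aryl ring should make the transition state slightly easier to reach. It judged the trifluoromethoxy group strongly withdrawing by induction and the 4-chlorophenyl group only mildly withdrawing. The forecaster expected the trifluoromethoxy member to have the marginally lower barrier. The forecaster reasoned that a meta group should act on N1 only inductively through a whole ring. It expected a very small gap, with the two barriers about the same.

What follows is electronic energy at ωB97M-V/def2-TZVP on geometries from B3LYP-D3(BJ)/def2-SVP in the gas phase wherever nothing else is named, with each barrier counted from the minimum at the reactant end of the path. The blind forecast that the two barriers would come out about the same does not hold: the barrier in electronic energy above the minimum at the reactant end of the path at ωB97M-V/def2-TZVP//B3LYP-D3(BJ)/def2-SVP in the gas phase for the trifluoromethoxy member, 45.5 kcal/mol, is lower than that for the 4-chlorophenyl member, 46.6 kcal/mol. Member against member, the barrier in electronic energy above the minimum at the reactant end of the path at ωB97M-V/def2-TZVP//B3LYP-D3(BJ)/def2-SVP in the gas phase of the 4-chlorophenyl member lies 1.1 kcal/mol above that of the trifluoromethoxy member. On the size of that gap, the blind forecast of 0.4 kcal/mol for the gap between the two barriers in electronic energy above the minimum at the reactant end of the path at ωB97M-V/def2-TZVP//B3LYP-D3(BJ)/def2-SVP in the gas phase came out 0.7 kcal/mol too small.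

Now each member's transition state, one bond at a time. The changed ring stands on N1. The bond to ask about is N1-N9, then C5-N6 across the ring. The bond orders are of Wiberg's kind, in the IAO basis, at B3LYP-D3(BJ)/def2-SVP. For each bond I want two things at the saddle point: its distance and the share of its change in bond order. The two members are about the same in the C5-N6 distance, the N1-N9 distance, the share of its change in bond order that C5-N6 has made and the share of its change in bond order that N1-N9 has made, all at the transition state. On where the saddle point lies along the path, the transition state is late in both members.

The end of the path comes next, the open chain plus dinitrogen in each member. The reaction energy in electronic energy between the minima at the two ends of the path at ωB97M-V/def2-TZVP//B3LYP-D3(BJ)/def2-SVP in the gas phase for the 4-chlorophenyl member, 20.1 kcal/mol, is higher than that for the trifluoromethoxy member, 18.3 kcal/mol.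

One last pair of numbers to keep beside the barriers above. The 4-chlorophenyl member shows a barrier for the 4-chlorophenyl member of 39.1 kcal/mol in electronic energy above the minimum at the reactant end of the path at B3LYP-D3(BJ)/def2-SVP in the gas phase. The trifluoromethoxy member shows a barrier for the trifluoromethoxy member of 38.1 kcal/mol in electronic energy above the minimum at the reactant end of the path at B3LYP-D3(BJ)/def2-SVP in the gas phase.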